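As drawn, the reactant `C/[CH:3]=[CH:1]\[CH2:4][O:6]/[CH:8]=[CH:2]/C1CCCC1` is an ether in which O6 joins an allyl part, C4, C1 and C3, to a vinyl part, C8 and C2. C3 carries a methyl group and C2 carries a cyclopentyl ring of five carbon atoms. On the way to the aldehyde `C[C@H:3]([CH:1]=[CH2:4])[C@H:2](C1CCCC1)[CH:8]=[O:6]`, C2-C3 forms and O6-C4 breaks. In the same step C8-O6 rises to a double bond, C4-C1 rises to a double bond, C2-C8 drops to a single bond and C1-C3 drops to a single bond. At the transition state the reacting atoms form a ring of six atoms, in a boat shape.

The forecaster reasoned that a boat arrangement would cost more than a chair. It reasoned that the methyl and cyclopentyl groups on the two bonding carbon atoms would come near each other there, so the climb was expected to exceed that of an unsubstituted ether of this kind. For the reaction energy, the forecaster argued that exchanging a carbon-oxygen single bond and a carbon-carbon double bond for a carbon-carbon single bond and a carbon-oxygen double bond should release much energy. The forecaster thought that lost conjugation of the enol ether, the new bond between two substituted carbon atoms and the terminal alkene of the product would take back some of this gain.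

A convention comes ahead of any value: what follows is electronic energy at ωB97M-V/def2-TZVP on geometries from B3LYP-D3(BJ)/def2-SVP in the gas phase wherever nothing else is named, with each barrier counted from the reactant at its lowest located minimum. For this saddle point the calculation gives a barrier of 38.1 kcal/mol in electronic energy above the reactant at its lowest located minimum at ωB97M-V/def2-TZVP//B3LYP-D3(BJ)/def2-SVP in the gas phase. The blind forecast of 33.0 kcal/mol for the barrier in electronic energy above the reactant at its lowest located minimum at ωB97M-V/def2-TZVP//B3LYP-D3(BJ)/def2-SVP in the gas phase lies 5.1 kcal/mol under the calculated value. Across the whole step the calculation finds a reaction energy in electronic energy between the separate, relaxed molecules of the two sides at ωB97M-V/def2-TZVP//B3LYP-D3(BJ)/def2-SVP in the gas phase that comes to -16.0 kcal/mol. On that balance, the blind forecast of -17.0 kcal/mol for the reaction energy in electronic energy between the separate, relaxed molecules of the two sides at ωB97M-V/def2-TZVP//B3LYP-D3(BJ)/def2-SVP in the gas phase lies 1.0 kcal/mol under the calculated value and counts as a hit.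

The starting point of the count can also be the end of the path itself, which yields a barrier of 38.1 kcal/mol in electronic energy above the minimum at the reactant end of the path at ωB97M-V/def2-TZVP//B3LYP-D3(BJ)/def2-SVP in the gas phase. Turning to the level of theory, keeping the structures of the saddle point and of the minima on both sides as B3LYP-D3(BJ)/def2-SVP gave them, the barrier in electronic energy above the reactant at its lowest located minimum in the gas phase is 31.2 kcal/mol at B3LYP-D3(BJ)/def2-SVP, 38.3 kcal/mol at M06-2X/6-311+G(d,p), 39.9 kcal/mol at M06-2X/6-31G(d), 35.3 kcal/mol at PBE0-D3(BJ)/def2-SVP and 38.1 kcal/mol at ωB97M-V/def2-TZVP. Set against the level of the geometry, in electronic energy in the gas phase, the change from B3LYP-D3(BJ)/def2-SVP to PBE0-D3(BJ)/def2-SVP//B3LYP-D3(BJ)/def2-SVP raises the barrier, counted from the reactant at its lowest located minimum, by 4.0 kcal/mol. For the triple-zeta variant of the next functional, in electronic energy in the gas phase, the change from B3LYP-D3(BJ)/def2-SVP to M06-2X/6-311+G(d,p)//B3LYP-D3(BJ)/def2-SVP raises the barrier, counted from the reactant at its lowest located minimum, by 7.1 kcal/mol. With its double-zeta basis, in electronic energy in the gas phase, the change from B3LYP-D3(BJ)/def2-SVP to M06-2X/6-31G(d)//B3LYP-D3(BJ)/def2-SVP raises the barrier, counted from the reactant at its lowest located minimum, by 8.7 kcal/mol. The medium comes at the end. Going from the gas phase to a conductor-like polarizable continuum model of toluene at B3LYP-D3(BJ)/def2-SVP, in electronic energy, moves the barrier, counted from the reactant at its lowest located minimum, by 0.9 kcal/mol, which counts as about the same, and going from the gas phase to the SMD (solvation model based on density) continuum model of toluene at B3LYP-D3(BJ)/def2-SVP, in electronic energy, moves the barrier, counted from the reactant at its lowest located minimum, by 0.2 kcal/mol, which counts as about the same. For the polar medium, going from the gas phase to a conductor-like polarizable continuum model of acetonitrile at B3LYP-D3(BJ)/def2-SVP, in electronic energy, lowers the barrier, counted from the reactant at its lowest located minimum, by 1.7 kcal/mol, whereas going from the gas phase to the SMD (solvation model based on density) continuum model of acetonitrile at B3LYP-D3(BJ)/def2-SVP, in electronic energy, moves the barrier, counted from the reactant at its lowest located minimum, by 0.8 kcal/mol, which counts as about the same.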